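Two bonds have to be made, and we read them off the drawing on the board: `F[C:6]([CH:7]=[CH2:2])=[CH2:3].CC1(C)CC(C)(C)[C:9]1=[S:5]>>CC1(C)CC(C)(C)[C:9]12[CH2:3][C:6](F)=[CH:7][CH2:2][S:5]2`. C3-C9 forms and C2-S5 forms. Nothing comes apart outright; the double bonds are what give way. On the thiocarbonyl side, C9-S5 drops to a single bond. On the other partner, C3-C6 drops to a single bond, C7-C2 drops to a single bond, and C6-C7 rises to a double bond. The fluorine stands on C6, and C3 and C2 are the two methylene ends. The thiocarbonyl partner carries a four-membered ring, with two methyl groups on each of two ring carbons. Let us name the step before we weigh it.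

As drawn, from left to right, this step is a hetero-Diels-Alder reaction of a diene with a thiocarbonyl compound.

Now, how high is the climb to the saddle point? And once we write a number on the board, which barrier have we named? How far does that number move when we change what we count, or how we compute it?

We need a common footing for all of this: what follows is electronic energy at ωB97M-V/def2-TZVP on geometries from B3LYP-D3(BJ)/def2-SVP in the gas phase, with each barrier counted from the separated molecules, wherever nothing else is named. On that footing, the calculation gives a 20.0 kcal/mol barrier at ωB97M-V/def2-TZVP//B3LYP-D3(BJ)/def2-SVP in the gas phase, in electronic energy, above the separated molecules.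

Let us walk from one kind of energy to the next, keeping the same saddle point. With zero-point energy included, we write down a 21.7 kcal/mol barrier at ωB97M-V/def2-TZVP//B3LYP-D3(BJ)/def2-SVP in the gas phase, in electronic energy with zero-point energy, above the separated molecules. Enthalpy is the next entry, with a 20.8 kcal/mol barrier at ωB97M-V/def2-TZVP//B3LYP-D3(BJ)/def2-SVP in the gas phase, in enthalpy, above the separated molecules. For comparison, going from electronic energy to enthalpy at B3LYP-D3(BJ)/def2-SVP in the gas phase moves the barrier, counted from the separated molecules, by 0.8 kcal/mol: the two values count as about the same.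

The free energy of activation is the free energy of the saddle point minus that of the reactants in their chosen standard state. Our first entry of this kind is a 35.7 kcal/mol barrier at ωB97M-V/def2-TZVP//B3LYP-D3(BJ)/def2-SVP in the gas phase, in free energy (harmonic, 1 atm), above the separated molecules. Treating the low modes in the manner the next entry names, we have a 35.9 kcal/mol barrier at ωB97M-V/def2-TZVP//B3LYP-D3(BJ)/def2-SVP in the gas phase, in free energy (low modes after Grimme, 1 atm), above the separated molecules. We turn now to the standard state, and the harmonic entry becomes a 33.8 kcal/mol barrier at ωB97M-V/def2-TZVP//B3LYP-D3(BJ)/def2-SVP in the gas phase, in free energy (harmonic, 1 M), above the separated molecules. Keeping that standard state and the treatment of low modes, we arrive at a 34.0 kcal/mol barrier at ωB97M-V/def2-TZVP//B3LYP-D3(BJ)/def2-SVP in the gas phase, in free energy (low modes after Grimme, 1 M), above the separated molecules.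

Now we hold the structures still and change the method, back in electronic energy. Level after level on the same structures (the saddle point and the minima on both sides, from B3LYP-D3(BJ)/def2-SVP), the barrier in electronic energy above the separated molecules in the gas phase reads 13.2 kcal/mol at B3LYP-D3(BJ)/def2-SVP, 25.4 kcal/mol at B3LYP/6-31G(d), 17.8 kcal/mol at B3LYP-D3(BJ)/def2-TZVP, 15.2 kcal/mol at PBE0-D3(BJ)/def2-TZVP and 20.0 kcal/mol at ωB97M-V/def2-TZVP. Let us take the shifts one at a time, each against the method of the geometries. Our first comparison is this: in electronic energy in the gas phase, the change from B3LYP-D3(BJ)/def2-SVP to B3LYP/6-31G(d)//B3LYP-D3(BJ)/def2-SVP raises the barrier, counted from the separated molecules, by 12.2 kcal/mol. Moving along the row, in electronic energy in the gas phase, the change from B3LYP-D3(BJ)/def2-SVP to B3LYP-D3(BJ)/def2-TZVP//B3LYP-D3(BJ)/def2-SVP raises the barrier, counted from the separated molecules, by 4.6 kcal/mol. For the third comparison, in electronic energy in the gas phase, the change from B3LYP-D3(BJ)/def2-SVP to PBE0-D3(BJ)/def2-TZVP//B3LYP-D3(BJ)/def2-SVP raises the barrier, counted from the separated molecules, by 2.0 kcal/mol.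

Where does the step lead?

We write down a -30.5 kcal/mol reaction energy at B3LYP-D3(BJ)/def2-SVP in the gas phase, in electronic energy, between the minima at the two ends of the path.

We close with a -34.4 kcal/mol reaction energy at ωB97M-V/def2-TZVP//B3LYP-D3(BJ)/def2-SVP in the gas phase, in electronic energy, between the minima at the two ends of the path.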